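Read as drawn, `[CH2:4]=[O+:5][O-:1].CC[C:3](C=O)=[CH2:9]>>CC[C@@:3]1(C=O)[O:1][O:5][CH2:4][CH2:9]1` joins a three-atom unit to an alkene. Partner A is `[CH2:4]=[O+:5][O-:1]`, which bears O1, C4 and O5, and partner B is `[CH2:9]=[C:3](C=O)CC`, which bears C3 and C9. In partner A the methylene carbon C4 is doubly bonded to O5, which carries the formal positive charge, and O5 is singly bonded to the formally negative O1. In partner B the methylene end C9 has only hydrogens beside its double bond, whereas C3 carries an ethyl group and an aldehyde group. Two new bonds are needed: C4-C9 forms and O1-C3 forms. The product `CC[C@]1(C=O)CCOO1` is a five-membered ring with two adjacent oxygen atoms. The path treated is the exo one, with the aldehyde carbonyl group s-cis to the reacting C3-C9 double bond.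

From the structures alone, the forecaster reasoned that C9 is the open end of the alkene and that the carbon end of partner A could reach it easily. It reasoned that O1 would have to close onto a carbon already bearing two substituents and would arrive there late. The forecaster expected an uneven transition state, with the carbon-carbon contact the tighter of the two and the oxygen-carbon contact still long. The forecaster thought the three-atom unit highly reactive and the ring closure strongly energy-releasing, so that the climb from the complex should be low, with the substituents on C3 expected to add something to it.

How close are the partners at the saddle point? The optimised structure has lengths of 2.49 Å for C4-C9 and 2.54 Å for O1-C3 at the transition state. For the carbon-carbon contact, the forecast of 2.12 Å for C4-C9 was 0.37 Å too short. The forecast of 2.50 Å for O1-C3 was 0.04 Å too short, which counts as a hit. For scale, the finished ring shows C4-C9 measuring 1.52 Å at the product end of the path and O1-C3 measuring 1.45 Å.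

How far has each bond come? Here by bond order is meant the Wiberg bond order in the IAO basis, by charge the IAO charge, at B3LYP-D3(BJ)/def2-SVP. In these terms C4-C9 stands at 13% of its change in bond order at the transition state, and O1-C3 stands at 8% of its change in bond order. On the question of sequence, the blind forecast that C4-C9 would be further along than O1-C3 at the transition state stays open: the calculation does not settle it. As to its place along the path, the saddle point is early.

Which partner gives electrons? The computed fragment charges are a net charge of -0.01 e on partner A at the transition state and a net charge of 0.01 e on partner B at the transition state.

The energies remain, and for these the level is ωB97M-V/def2-TZVP//B3LYP-D3(BJ)/def2-SVP in the gas phase and the energies are given in electronic energy, unless something else is named; a barrier is counted from the complex of the two partners. The climb comes out as a barrier in electronic energy above the complex of the two partners at ωB97M-V/def2-TZVP//B3LYP-D3(BJ)/def2-SVP in the gas phase that comes to 1.2 kcal/mol. Regarding that height, the blind forecast of 5.0 kcal/mol for the barrier in electronic energy above the complex of the two partners at ωB97M-V/def2-TZVP//B3LYP-D3(BJ)/def2-SVP in the gas phase was 3.8 kcal/mol too high. The step ends with a -61.2 kcal/mol reaction energy in electronic energy between the minima at the two ends of the path at ωB97M-V/def2-TZVP//B3LYP-D3(BJ)/def2-SVP in the gas phase.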